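The bonds to be broken in `N#C[C:1]1=[C:7](C2CC2)[C@H:8]2O[C@@H:5]1[CH:6]=[CH:2]2>>N#C[C:1]#[C:7]C1CC1.o1[cH:8][cH:2][cH:6][cH:5]1` are C8-C7 and C5-C1, and no new bond joins atoms that were apart on the reactant side. As drawn, from left to right, this step is a retro-Diels-Alder loss of an alkyne from a 7-oxanorbornadiene to a furan.

What is the molecule on the left? It is a bicyclic ether: a six-membered carbon ring, bridged across C8 and C5 by one oxygen atom. Its two carbon-carbon double bonds are C1-C7 and C2-C6.

What sits at the reacting atoms? C1 carries the cyano group and C7 carries a cyclopropyl group. C8 and C5 each carry one hydrogen and the bridging oxygen, and both are drawn as stereocentres.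

What stands on the right? One product is an open-chain alkyne, with the cyano group on C1 and the cyclopropyl group on C7. The other is furan, whose five-membered ring holds the oxygen with C8, C2, C6 and C5. It has no stereocentre.

How do the drawn bonds between these atoms differ across the arrow? C1-C7, a double bond on the left, is a triple bond on the right. In the drawing of furan, C8-C2 and C6-C5 rise to double bonds, and C2-C6 drops to a single bond.

The comparison is of electronic energies in the gas phase; both levels are run on one set of geometries, from B3LYP-D3(BJ)/def2-SVP; each reaction energy is taken between the separate, relaxed molecules of the two sides. For this step the calculation gives a reaction energy of 3.0 kcal/mol at B3LYP/def2-SVP and of 11.9 kcal/mol at B3LYP-D3(BJ)/def2-SVP; the shift is +8.9 kcal/mol. Within the class, over 242 counted steps, the median shift is +7.0 kcal/mol, with eight of ten between +5.5 kcal/mol and +10.2 kcal/mol; this step, one of those counted, lies inside that span. Given a further step of the class, add 7.0 kcal/mol to its reaction energy at B3LYP/def2-SVP to estimate the one at B3LYP-D3(BJ)/def2-SVP; 3.2 kcal/mol is the margin, that span's farthest reach from its median; it is the shift's spread that the margin measures: how near either level comes to the true value is another matter. On this step: 3.0 kcal/mol plus 7.0 kcal/mol gives 10.0 kcal/mol, where B3LYP-D3(BJ)/def2-SVP gives 11.9 kcal/mol; the difference, 1.9 kcal/mol, is inside the margin.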